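Which bonds are made and broken in `Br[C:5]#[N+:1][O-:3].C/[CH:4]=[N:9]/c1ccccc1>>C[C@@H:4]1[O:3][N:1]=[C:5](Br)[N:9]1c1ccccc1`, and where does the computed barrier of this step stand in its class?

The step drawn here, read from left to right, is a 1,3-dipolar cycloaddition of a nitrile oxide to an imine.

C5-N9 and O3-C4 are the two bonds to make, and no bond breaks as drawn. One reactant is bromonitrile oxide: bromine sits on C5, C5 is triple-bonded to N1, and N1 is singly bonded to O3, with a formal positive charge on N1 and a formal negative charge on O3. The other reactant is an imine with a double bond between C4 and N9. C4 carries a methyl group and a hydrogen, N9 carries a phenyl group, and these two groups are drawn on opposite sides of the double bond. N9-C4 drops to a single bond. C5-N1 is a triple bond in the reactant and a double bond in the product. The product is a five-membered ring of O3, N1, C5, N9 and C4 with no formal charges, and C4 is drawn in it as a stereocentre of one configuration.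

Nothing was optimised in a solvent model: the gas-phase geometries are kept, and the energy in such a model is computed on them as they are; a barrier is counted from the separated molecules; barriers are told in electronic energy, at B3LYP-D3(BJ)/def2-SVP. This step's barrier is 2.9 kcal/mol in the gas phase and 5.4 kcal/mol in a conductor-like polarizable continuum model of acetonitrile, and the shift is +2.5 kcal/mol. Across the 73 steps counted in this class, the same change of medium shifts the barrier by +2.2 kcal/mol in the median, and by +0.6 kcal/mol to +3.2 kcal/mol in eight of ten; this step, itself counted, lies within that span. With a further step of the class in view, the barrier in the conductor-like model of acetonitrile is estimated as the one in the gas phase plus 2.2 kcal/mol; that estimate has a margin of 1.6 kcal/mol (so far does the span reach from its median); the margin speaks of the shift alone and leaves open whether the continuum model is right; the margin of this class is larger than half of its median shift (1.6 kcal/mol against 2.2 kcal/mol): in eight of ten counted steps the barrier shifts the same way, by +0.6 kcal/mol at one end and +3.2 kcal/mol at the other. Worked through for this step, 2.9 kcal/mol plus 2.2 kcal/mol equals 5.1 kcal/mol; computed in the conductor-like model of acetonitrile, the barrier is 5.4 kcal/mol; the gap, 0.3 kcal/mol, lies inside the margin; with nothing added the gap would be 2.5 kcal/mol.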